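The structures as drawn, `C/[CH:4]=[N+:6](/C)[O-:9].CN(C)[C:2]#[C:8]C>>CN(C)[C:2]1=[C:8](C)[O:9][N:6](C)[C@@H:4]1C`, place a methyl group and a hydrogen on C4, and a methyl group and the formally negative O9 on the formally positive N6. A dimethylamino group sits on C2 and a methyl group on C8. C4 and O9 are the two ends of the three-atom unit, and C2 and C8 are the two ends of the triple bond. As drawn, from left to right, this step is a 1,3-dipolar cycloaddition of a nitrone to an alkyne. Two bonds form, C4-C2 and O9-C8, and C4-N6 drops to a single bond. The product holds a ring of five atoms, with a double bond between C2 and C8 and the amino nitrogen still on C2.

From these structures the forecaster reasoned that the dimethylamino group would make the alkyne very electron-rich. It reasoned that the nucleophilic density would gather on C8 and that the nitrone would be modestly electrophilic at C4. The best-matched pairing would then join C8 with C4, and the drawn pairing of C4 with C2 would be the less favourable one. The forecaster expected the raised orbital energy of the alkyne to bring the barrier below that of an ordinary alkyne. The forecaster expected that orientation, and the delocalisation lost by the bending nitrone, to work against this gain. For the reaction energy, the forecaster argued that the second pi bond of the triple bond was weak beside the sigma bonds gained. It reasoned that the nitrogen-oxygen single bond left in the ring would temper this only slightly.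

The setting, unless another is named: electronic energy, ωB97M-V/def2-TZVP//B3LYP-D3(BJ)/def2-SVP, the gas phase, with a barrier measured from the complex of the two partners. The saddle point lies at a 22.8 kcal/mol barrier at ωB97M-V/def2-TZVP//B3LYP-D3(BJ)/def2-SVP in the gas phase, in electronic energy, above the complex of the two partners. The blind forecast of 19.0 kcal/mol for the barrier in electronic energy above the complex of the two partners at ωB97M-V/def2-TZVP//B3LYP-D3(BJ)/def2-SVP in the gas phase was 3.8 kcal/mol too low.

This one saddle point carries several numbers. Zero-point energy is the vibrational energy that a molecule retains even in its lowest state. With that term included, the calculation arrives at a 23.4 kcal/mol barrier at ωB97M-V/def2-TZVP//B3LYP-D3(BJ)/def2-SVP in the gas phase, in electronic energy with zero-point energy, above the complex of the two partners. At B3LYP-D3(BJ)/def2-SVP in the gas phase, electronic energy with zero-point energy in place of electronic energy moves the barrier, counted from the complex of the two partners, by 0.6 kcal/mol: the two values count as about the same. The next kind of energy gives a 22.1 kcal/mol barrier at ωB97M-V/def2-TZVP//B3LYP-D3(BJ)/def2-SVP in the gas phase, in enthalpy, above the complex of the two partners. At B3LYP-D3(BJ)/def2-SVP in the gas phase, enthalpy in place of electronic energy moves the barrier, counted from the complex of the two partners, by 0.7 kcal/mol: the two values count as about the same. Next comes a 27.1 kcal/mol barrier at ωB97M-V/def2-TZVP//B3LYP-D3(BJ)/def2-SVP in the gas phase, in free energy (harmonic, 1 atm), above the complex of the two partners. At B3LYP-D3(BJ)/def2-SVP in the gas phase, free energy (harmonic, 1 atm) in place of electronic energy raises the barrier, counted from the complex of the two partners, by 4.3 kcal/mol. The other standard state gives a 27.1 kcal/mol barrier at ωB97M-V/def2-TZVP//B3LYP-D3(BJ)/def2-SVP in the gas phase, in free energy (harmonic, 1 M), above the complex of the two partners. Treating the low modes separately leads to a 25.5 kcal/mol barrier at ωB97M-V/def2-TZVP//B3LYP-D3(BJ)/def2-SVP in the gas phase, in free energy (low modes after Grimme, 1 atm), above the complex of the two partners. At B3LYP-D3(BJ)/def2-SVP in the gas phase, free energy (low modes after Grimme, 1 atm) in place of electronic energy raises the barrier, counted from the complex of the two partners, by 2.7 kcal/mol. That treatment in the other standard state gives a 25.5 kcal/mol barrier at ωB97M-V/def2-TZVP//B3LYP-D3(BJ)/def2-SVP in the gas phase, in free energy (low modes after Grimme, 1 M), above the complex of the two partners.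

The structures can also stay fixed while the method changes. On the geometries optimised at B3LYP-D3(BJ)/def2-SVP, the saddle point's and those of the minima on both sides, the barrier in electronic energy above the complex of the two partners in the gas phase comes to 19.7 kcal/mol at B3LYP-D3(BJ)/def2-SVP, 21.5 kcal/mol at B3LYP/6-31G(d), 24.8 kcal/mol at M06-2X/def2-TZVP, 25.6 kcal/mol at ωB97X-D/def2-TZVP and 22.8 kcal/mol at ωB97M-V/def2-TZVP. Each change can be read against the method that produced the geometries. In electronic energy in the gas phase, the change from B3LYP-D3(BJ)/def2-SVP to B3LYP/6-31G(d)//B3LYP-D3(BJ)/def2-SVP raises the barrier, counted from the complex of the two partners, by 1.8 kcal/mol. Likewise, in electronic energy in the gas phase, the change from B3LYP-D3(BJ)/def2-SVP to M06-2X/def2-TZVP//B3LYP-D3(BJ)/def2-SVP raises the barrier, counted from the complex of the two partners, by 5.1 kcal/mol. Finally, in electronic energy in the gas phase, the change from B3LYP-D3(BJ)/def2-SVP to ωB97X-D/def2-TZVP//B3LYP-D3(BJ)/def2-SVP raises the barrier, counted from the complex of the two partners, by 5.9 kcal/mol.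

What remains is where the step leads, the closed ring. The step has a -38.1 kcal/mol reaction energy at B3LYP-D3(BJ)/def2-SVP in the gas phase, in electronic energy, between the minima at the two ends of the path. The calculation also finds a -41.5 kcal/mol reaction energy at ωB97M-V/def2-TZVP//B3LYP-D3(BJ)/def2-SVP in the gas phase, in electronic energy, between the minima at the two ends of the path. The blind forecast of -44.0 kcal/mol for the reaction energy in electronic energy between the minima at the two ends of the path at ωB97M-V/def2-TZVP//B3LYP-D3(BJ)/def2-SVP in the gas phase was 2.5 kcal/mol too low.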